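Two bonds have to break in `C[N:6]1[C:9](=O)[CH2:7][C@:3]1(C)C#N>>C[N:6]=[C:9]=O.C[C:3](C#N)=[CH2:7]`: C7-C9 and C3-N6. The step drawn here, read from left to right, is a [2+2] cycloreversion of a beta-lactam to an alkene and an isocyanate.

The reactant `C[N:6]1[C:9](=O)[CH2:7][C@:3]1(C)C#N` holds a four-membered ring. Walking round that ring from the nitrogen, N6 carries a methyl group and is bonded to the carbonyl carbon C9; C9 is bonded to the methylene carbon C7; C7 is bonded to C3; and C3, which carries a methyl group and a cyano group, is bonded back to N6. C3 is the one stereocentre drawn in the reactant. C7-C9 and C3-N6 share no atom, and the two ring bonds between them, N6-C9 and C7-C3, stay in place.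

Cutting C7-C9 and C3-N6 leaves two fragments. One fragment holds N6 and C9 and is `C[N:6]=[C:9]=O`. The other holds C3 and C7 and is `[CH2:7]=[C:3](C)C#N`. N6-C9 rises to a double bond, and C7-C3 rises to a double bond. The cyano group and the two methyl groups stay on the atoms that bear them, and the carbonyl oxygen stays on C9.

Here the level is B3LYP-D3(BJ)/def2-SVP in the gas phase, energies are told in electronic energy and a barrier is measured from the minimum at the reactant end of the path, save where something else is named. Along with that, by bond order is meant the Wiberg bond order in the IAO basis. The atom pairs to watch are C3 with N6 and C7 with C9: the point at 25% of the stretch of the path in which the bonds change has an electronic energy at B3LYP-D3(BJ)/def2-SVP in the gas phase of 33.3 kcal/mol above the minimum at the reactant end of the path, with 1.54 Å for C7-C9 (bond order 0.90), 1.94 Å for C3-N6 (0.67).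

Do C7-C9 and C3-N6 change together or one after the other? Along the path C7-C9 lags behind C3-N6. C3-N6 is half changed at 45% of the stretch of the path in which the bonds change, and C7-C9 is half changed at 69% of that stretch. The path runs in one stage.

Where does the transition state lie? The transition state comes at 68% of the stretch of the path in which the bonds change. Judged by how far the bond changes have come at the transition state, 67% on average (under 40% early, over 60% late), the transition state is late; the per cent of the stretch says where it lies on the way, which is another measure.

Which of C3-N6 and C7-C9 has come further at the transition state? C3-N6 is further along than C7-C9 at the transition state.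

How high is that summit? The climb to it comes out as a barrier of 53.9 kcal/mol at B3LYP-D3(BJ)/def2-SVP in the gas phase, in electronic energy, above the minimum at the reactant end of the path, beside a barrier of 59.1 kcal/mol at ωB97M-V/def2-TZVP//B3LYP-D3(BJ)/def2-SVP in the gas phase, in electronic energy, above the minimum at the reactant end of the path.

On the other side of the summit, C3 with N6 and C7 with C9 come up again: the point at 95% of the stretch of the path in which the bonds change has an electronic energy at B3LYP-D3(BJ)/def2-SVP in the gas phase of 41.3 kcal/mol above the minimum at the reactant end of the path, with 2.22 Å for C7-C9 (bond order 0.11), 2.45 Å for C3-N6 (0.01).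

The point at 95% of that stretch is not the path's end: its energy stands 32.6 kcal/mol above the minimum at the product end of the path. The step has an 8.7 kcal/mol reaction energy at B3LYP-D3(BJ)/def2-SVP in the gas phase, in electronic energy, between the minima at the two ends of the path.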